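How far along its path does the saddle point of this step lie, and where does that place it among the steps of its class? Begin with the groups on the reacting atoms as drawn. In the diazo compound `C[CH:5]=[N+:9]=[N-:6]`, C5 is the carbon end of the diazo unit and carries one methyl group and one hydrogen. N9 is the central nitrogen, with a formal positive charge, and N6 is the terminal nitrogen, with a formal negative charge; neither nitrogen carries a further group. In the thiocarbonyl compound `CC1(C)CC(C)(C)[C:1]1=[S:4]`, C1 is the carbon of the thiocarbonyl group and S4 its sulfur, bonded to C1 alone. C1 is a member of a four-membered ring of carbon atoms and carries no hydrogen. Both ring neighbours of C1 are quaternary carbons, each bearing two methyl groups, and a methylene group links these two carbons. Four methyl groups sit on the carbons next to C1, and one methyl group sits on C5 itself.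

The reaction as drawn is `C[CH:5]=[N+:9]=[N-:6].CC1(C)CC(C)(C)[C:1]1=[S:4]>>CC1(C)CC(C)(C)[C:1]12[N:6]=[N:9][C@@H:5](C)[S:4]2`. The step drawn here, read from left to right, is a 1,3-dipolar cycloaddition of a diazo compound to a thiocarbonyl group.

Two bonds form, each between the partners: C5-S4 joins the carbon end of the diazo unit to the sulfur, and N6-C1 joins the terminal nitrogen to the thiocarbonyl carbon. C5-N9 drops to a single bond, and S4-C1 drops to a single bond. In the product `CC1(C)CC(C)(C)[C:1]12[N:6]=[N:9][C@@H:5](C)[S:4]2`, the new ring runs from C1 through N6, N9, C5 and S4 back to C1. N6 and N9 are drawn with a double bond between them, as in the diazo compound, and carry no formal charges. C1 belongs to both rings and now bears S4 and N6 beside its two ring neighbours. C5 bears S4, N9, its methyl group and its hydrogen, and it is drawn as a stereocentre. The methylene group and the four methyl groups of the ring stay where they are drawn in the thiocarbonyl compound. At the saddle point the reacting atoms C5, N9, N6, C1 and S4 form a ring of five atoms.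

How far a bond has come means the share that it has made of its change in Wiberg bond order between the path's two ends; energies are electronic, at B3LYP-D3(BJ)/def2-SVP, in the gas phase, counted from the complex of the two partners. The step has a barrier of 9.1 kcal/mol and a reaction energy of -24.7 kcal/mol. At the saddle point C5-S4 measures 2.46 Å (bond order 0.32) and N6-C1 measures 2.31 Å (bond order 0.30).

The 64 steps of its class, computed alike, have a median of 32% for how far the two forming bonds have come at the saddle point, and eight of ten lie between 27% and 37%; here it is 31% on the mean: this step lies inside that span. Of these steps the half with a reaction energy of -21.1 kcal/mol or under has its saddle points at a median of 28%, the other half at 36%: in this class the bonds have come less far at the saddle points of the more downhill steps; this step is of the more downhill half. Its class beside two others computed alike, in the order of their median reaction energies; each gives that median and the median of how far the bonds have come at the saddle points: a diimide reduction of an alkyne, 76 steps: -89.2 kcal/mol, 16%; this step's class, 64 steps: -21.1 kcal/mol, 32%; a [1,5]-sigmatropic hydrogen shift, 648 steps: -1.4 kcal/mol, 49%. Eight of ten or more of the steps of this step's class keep within 5 points of its median; allow for as much on a next step of the class; less far the more downhill that next step is. On the same geometries the more reliable ωB97M-V/def2-TZVP gives this step a reaction energy of -32.5 kcal/mol. At ωB97M-V/def2-TZVP the median reaction energy for this step's class would be about -29 kcal/mol in place of -21.1 kcal/mol.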